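In `CC(C)(C)[S@:5](=[O:1])[S:2][CH2:7]C#N>>CC(C)(C)[S:5][OH:1].N#C[CH:7]=[S:2]`, the bonds to be made and broken are H7-O1, which forms, and H7-C7 and S2-S5, which break. As drawn, from left to right, this step is a syn elimination of a thiosulfinate over five centres, giving a thiocarbonyl compound and a sulfenic acid. The reactant `CC(C)(C)[S@:5](=[O:1])[S:2][CH2:7]C#N` has its two sulfur atoms directly bonded to each other. S5 is a stereocentre as drawn; it bears a tert-butyl group, the oxygen O1 through a drawn double bond, and S2. S2 is joined to C7, a methylene carbon that bears the cyano group and two hydrogens, one of which is the reacting hydrogen H7. At the saddle point, H7, O1, S5, S2 and C7 form a ring of five atoms. S5-O1 drops to a single bond, and C7-S2 rises to a double bond. The products are the sulfenic acid `CC(C)(C)[S:5][OH:1]`, in which O1 now bears the former H7, and the thiocarbonyl compound `N#C[CH:7]=[S:2]`, in which C7 now bears S2 through the new double bond, the cyano group and one hydrogen. Both barriers start from the reactant at its lowest located minimum; B3LYP-D3(BJ)/def2-SVP, gas phase, is the level of geometries, harmonic frequencies and energies alike; in this class one molecule passes through the saddle point. The energy that vibrations keep at absolute zero, the zero-point energy, differs between starting point and saddle point: that difference is added to the electronic barrier. This step's correction, -3.1 kcal/mol, is the barrier with zero-point energy, 11.4 kcal/mol, less the electronic barrier, 14.5 kcal/mol. The corrections of 96 counted steps of the class have a median of -3.5 kcal/mol; four fifths lie from -3.9 kcal/mol to -3.3 kcal/mol; the step told here lies over that range. Once 3.5 kcal/mol was taken off, the electronic barrier came within the margin, 0.4 kcal/mol, of the barrier with zero-point energy in at least four of five counted steps; estimate a further step likewise. Tried on this step: 14.5 kcal/mol with 3.5 kcal/mol taken off comes to 11.0 kcal/mol; the calculation gives 11.4 kcal/mol: 0.4 kcal/mol off, inside the margin; the margin is the greater distance from the median to an end of the range, so a step past the end nearer the median may still fall inside it. The def2-SVP basis is too small for the bonds of oxidised sulfur. On the same geometries the more reliable ωB97M-V/def2-TZVP gives this step an electronic barrier of 22.9 kcal/mol.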